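For the step `C[C:7]#[CH:5].Clc1cccc([S:2][OH:6])c1>>C/[CH:7]=[CH:5]/[S@:2](c1cccc(Cl)c1)=[O:6]`, how high is the barrier at each of three levels of theory, and how far does it differ from level to level?

Two bonds have to form and one has to break: C7-H6 and C5-S2 form, and O6-H6 breaks. In `[OH:6][S:2]c1cccc(Cl)c1`, H6 sits on O6, and S2 carries O6 and the chlorinated benzene ring. In `[CH:5]#[C:7]C`, C5 is the terminal alkyne carbon and C7 bears the methyl group. So the sulfur goes to the terminal carbon, the hydrogen goes to the carbon with the methyl group, and the oxygen stays on sulfur. C7-C5, a triple bond in the alkyne, is a double bond in `C/C=C/[S@@](=O)c1cccc(Cl)c1`, and S2-O6 goes from a single to a double bond. As drawn, from left to right, this step is a syn addition of a sulfenic acid to an alkyne over five centres, giving the vinyl sulfoxide.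

The saddle point of this step and the minima on both sides were optimised at B3LYP-D3(BJ)/def2-SVP in the gas phase. The two other levels, B3LYP-D3(BJ)/6-31G(d) and ωB97M-V/def2-TZVP, are single points on those geometries. Two questions stay open. What happens to the barrier on going to B3LYP-D3(BJ)/6-31G(d), which keeps the functional and has another basis set? And what happens on going to ωB97M-V/def2-TZVP, which has another functional and another basis set?

Energies are given in electronic energy at B3LYP-D3(BJ)/def2-SVP in the gas phase and a barrier is counted from the separated molecules, unless something else is named. For this saddle point, from B3LYP-D3(BJ)/def2-SVP to B3LYP-D3(BJ)/6-31G(d)//B3LYP-D3(BJ)/def2-SVP the barrier, counted from the separated molecules, moves by 0.6 kcal/mol: the two values count as about the same; both barriers are in electronic energy in the gas phase. Next, from B3LYP-D3(BJ)/def2-SVP to ωB97M-V/def2-TZVP//B3LYP-D3(BJ)/def2-SVP the barrier, counted from the separated molecules, rises by 5.5 kcal/mol; both barriers are in electronic energy in the gas phase.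

Now the barriers themselves, in the same order of levels, with the geometry's own level at the head. Level after level on the same structures (the saddle point and the minima on both sides, from B3LYP-D3(BJ)/def2-SVP), the barrier in electronic energy above the separated molecules in the gas phase reads 11.6 kcal/mol at B3LYP-D3(BJ)/def2-SVP, 11.0 kcal/mol at B3LYP-D3(BJ)/6-31G(d) and 17.1 kcal/mol at ωB97M-V/def2-TZVP.

The reaction energy is a separate question: how far do the alkyne and the sulfenic acid lie from the vinyl sulfoxide at each level? The calculation arrives at a reaction energy that comes to -22.9 kcal/mol between the separate, relaxed molecules of the two sides, in electronic energy at B3LYP-D3(BJ)/def2-SVP in the gas phase. Next comes a reaction energy that comes to -29.2 kcal/mol between the separate, relaxed molecules of the two sides, in electronic energy at B3LYP-D3(BJ)/6-31G(d)//B3LYP-D3(BJ)/def2-SVP in the gas phase. The third value is a reaction energy that comes to -27.6 kcal/mol between the separate, relaxed molecules of the two sides, in electronic energy at ωB97M-V/def2-TZVP//B3LYP-D3(BJ)/def2-SVP in the gas phase.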